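`C[C:6]([CH:7]=[CH2:1])=[CH2:3].C[C:8](c1ccccc1)=[S:4]>>C[C:6]1=[CH:7][CH2:1][C@@:8](C)(c2ccccc2)[S:4][CH2:3]1`

`N#C[C:6]([CH:7]=[CH2:1])=[CH2:3].C[C:8](c1ccccc1)=[S:4]>>C[C@@:8]1(c2ccccc2)[CH2:1][CH:7]=[C:6](C#N)[CH2:3][S:4]1`

The pair shown is made of two reactions of a single class: each time, from left to right as drawn, a hetero-Diels-Alder reaction of a diene with a thiocarbonyl compound.

Both reactions have the same partner for the diene on the left-hand side: a thiocarbonyl compound in which C8, bearing a methyl group and a phenyl group, is doubly bonded to S4. Both dienes, too, are built on the same four-carbon chain, C1, C7, C6, C3, with double bonds at C1-C7 and C6-C3. The left-hand side of each reaction holds these two separate molecules. The right-hand side holds one molecule, a six-membered ring made up of C1, C7, C6, C3, S4 and C8, with sulfur as its sole heteroatom.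

The right-hand side has two bonds that the left-hand side lacks, C1-C8 and C3-S4, and these close the ring. C1-C7, C6-C3 and C8-S4 each drop to a single bond, and C7-C6 rises to a double bond.

The one group that is changed stands on C6: a methyl group in the methyl member, a cyano group in the cyano member. On the left-hand side, C6 is an inner carbon of the diene, doubly bonded to C3 and singly to C7. On the right-hand side, the group is still on C6, now a ring atom doubly bonded to C7 and singly to C3. It therefore sits on an atom whose bonds change, though neither new bond ends there: C1 and S4 stand two bonds from C6, and C8 three.

What is compared throughout is the electronic reaction energy in the gas phase; right-hand side less left-hand side, taken between the separate, relaxed molecules of the two sides: that is either member's reaction energy; which member has the lower, that is the more negative, reaction energy is said only for differences above 1.0 kcal/mol; the structures of reactants and products were optimised once, at B3LYP-D3(BJ)/def2-SVP, and both levels use them.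

The methyl member's reaction energy at B3LYP/def2-SVP amounts to -23.8 kcal/mol, the cyano member's to -25.2 kcal/mol; the cyano member's reaction energy is the lower of the two, by 1.4 kcal/mol.

At B3LYP-D3(BJ)/def2-SVP the methyl member shows a reaction energy of -35.1 kcal/mol, the cyano member one of -36.6 kcal/mol; the cyano member's reaction energy is the lower of the two, by 1.5 kcal/mol.

The cyano member's reaction energy less the methyl member's equals the energy of an exchange on paper, in which the cyano member's reaction runs forwards and the methyl member's backwards.

On going from B3LYP/def2-SVP to B3LYP-D3(BJ)/def2-SVP the reaction energy of the methyl member shifts by -11.3 kcal/mol, the one of the cyano member by -11.4 kcal/mol; that takes the difference from -1.4 kcal/mol to -1.5 kcal/mol: a change of 0.1 kcal/mol.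

For this class the count runs over 32 pairs, which draw on 54 reactions: one reaction energy shifts by 11.6 kcal/mol and a pair's difference by 0.5 kcal/mol (median sizes); in eight pairs out of ten the difference changes by 0.7 kcal/mol at most; of 25 pairs with a lower member at B3LYP/def2-SVP, that member is still the lower at B3LYP-D3(BJ)/def2-SVP in 23, the other one in none, and the call is too close in 2; this pair is one of the pairs counted for the class.

If a further pair from the class is to be judged, no correction is applied: the difference at B3LYP/def2-SVP is taken over at B3LYP-D3(BJ)/def2-SVP, and eight times out of ten that misses by 0.7 kcal/mol or less; of the 25 ranked pairs the ranking survives in 23; one reaction energy alone shifts by 11.6 kcal/mol in the median, at least double the 0.5 kcal/mol of a difference; agreement between the two settings is counted; the accuracy of either level is a separate matter.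

This pair's own difference changes by 0.1 kcal/mol between the two settings, within the rule's 0.7 kcal/mol; the cyano member stays the lower member, at B3LYP/def2-SVP and at B3LYP-D3(BJ)/def2-SVP.

How often such an estimate holds was counted on some computed cases of the class; for further cases it may hold less often.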